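Student: My barrier for this fragmentation comes with a level attached; how high is it at the other levels I have?

Tutor: Begin with the bonds. In `C[C@@H:5]([C:4]#N)[N:1](N)[NH2:8]` the new bond is N8-C4, which forms. C5-C4 breaks, and N1-N8 breaks as well. The bond C5-N1 rises to a double bond. Read the atoms off the structure: C5 carries the methyl group, the cyano carbon C4 and the nitrogen N1, and N1 carries two amino groups, one of which is N8. The cyano group leaves C5 and ends on N8, while N8 leaves N1. What remains of the skeleton is `C/[CH:5]=[N:1]\N`, and the piece that departs is `N#[C:4][NH2:8]`. The four atoms N8, C4, C5 and N1 are all involved, and at the saddle point the reacting atoms form a ring of four atoms.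

The saddle point and the minima on both sides of it were optimised at B3LYP-D3(BJ)/def2-SVP; each other level is a single point on those structures. Two questions are open. How high is the climb at each level? And what does the reaction energy come to at each?

A word on conventions: barriers are counted from the minimum at the reactant end of the path; unless something else is named they are given in electronic energy, in the gas phase, at B3LYP-D3(BJ)/def2-SVP.

For the climb, the barrier in electronic energy above the minimum at the reactant end of the path in the gas phase, always with the saddle point and the minima on both sides as optimised at B3LYP-D3(BJ)/def2-SVP, comes to 60.0 kcal/mol at B3LYP-D3(BJ)/def2-SVP, 60.3 kcal/mol at B3LYP/def2-SVP and 67.9 kcal/mol at ωB97M-V/def2-TZVP.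

Now the reaction energies, in the same order of levels. At the geometry's own level the calculation finds a reaction energy of -14.6 kcal/mol in electronic energy between the minima at the two ends of the path at B3LYP-D3(BJ)/def2-SVP in the gas phase. Leaving the dispersion term aside yields a reaction energy of -15.4 kcal/mol in electronic energy between the minima at the two ends of the path at B3LYP/def2-SVP//B3LYP-D3(BJ)/def2-SVP in the gas phase. The third level has a reaction energy of -10.3 kcal/mol in electronic energy between the minima at the two ends of the path at ωB97M-V/def2-TZVP//B3LYP-D3(BJ)/def2-SVP in the gas phase.

That leaves the shifts of the barrier against the geometry's own level. As for the dispersion term, at B3LYP-D3(BJ)/def2-SVP, in electronic energy, the D3(BJ) dispersion term moves the barrier, counted from the minimum at the reactant end of the path, by 0.3 kcal/mol, which counts as about the same. As for the third level, set against B3LYP-D3(BJ)/def2-SVP, ωB97M-V/def2-TZVP//B3LYP-D3(BJ)/def2-SVP raises the barrier, counted from the minimum at the reactant end of the path, by 7.9 kcal/mol, both in electronic energy in the gas phase.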